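`C[S@:4]([CH2:3][C:8](C=O)=[CH2:2])=[O:5]`

Notes on the formyl and fluoro pair. The same in both: sulfur S4 carries a methyl group and O5, and S4 is joined through C3 to C8, which has a double bond out to C2. The formyl case as drawn: `C[S@:4]([CH2:3][C:8](C=O)=[CH2:2])=[O:5]>>C[S:4][O:5][CH2:2][C:8](C=O)=[CH2:3]`. The fluoro case starts from `[CH2:2]=[C:8](F)[CH2:3][S@:4](C)=[O:5]` and ends at `[CH2:3]=[C:8](F)[CH2:2][O:5][S:4]C`. The bookkeeping is identical: C2-O5 forms, C3-S4 breaks, C8-C3 rises to a double bond, and C2-C8 and S4-O5 each drop to a single bond. At the transition state, the reacting atoms form a ring of five atoms.

What differs is the group on C8: formyl in one partner, fluoro in the other. C8 keeps its three neighbours throughout. It is bonded directly to C2, the carbon picking up oxygen, and to C3, the carbon parting from sulfur. The change therefore sits next to both carbons where a bond is made or lost.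

What does this swap do to the barrier? Convention for all energies here: barriers are counted from the reactant at its lowest located minimum; unless something else is named they are given in electronic energy, in the gas phase, at ωB97M-V/def2-TZVP//B3LYP-D3(BJ)/def2-SVP. In the calculation, going from the formyl member to the fluoro member raises the barrier in electronic energy above the reactant at its lowest located minimum at ωB97M-V/def2-TZVP//B3LYP-D3(BJ)/def2-SVP in the gas phase by 4.3 kcal/mol, from 24.2 kcal/mol to 28.5 kcal/mol. For the method behind the geometries, the barrier in electronic energy above the reactant at its lowest located minimum at B3LYP-D3(BJ)/def2-SVP in the gas phase for the formyl member, 13.2 kcal/mol, is lower than that for the fluoro member, 14.4 kcal/mol.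

Now the two transition states. Definitions for this part: by bond order is meant the Wiberg bond order in the IAO basis, by charge the IAO charge, at B3LYP-D3(BJ)/def2-SVP. As for their place on the path, the transition state is central in both members.

How far has the new bond C2-O5 come? The share of its change in bond order that C2-O5 has made at the transition state of the formyl member, 47%, is larger than that at the transition state of the fluoro member, 38%. And the bond that has to go, C3-S4? The share of its change in bond order that C3-S4 has made at the transition state of the fluoro member, 60%, is larger than that at the transition state of the formyl member, 44%. Inside each member, C2-O5 and C3-S4 are about equally far along at the transition state of the formyl member, while C3-S4 is further along than C2-O5 at the transition state of the fluoro member.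

Where does the step end? The reaction energy in electronic energy between the separate, relaxed molecules of the two sides at ωB97M-V/def2-TZVP//B3LYP-D3(BJ)/def2-SVP in the gas phase for the fluoro member, 1.5 kcal/mol, is lower than that for the formyl member, 3.5 kcal/mol.

Next, the charges on the reacting atoms, member against member. On the sulfur, the charge on S4 at the transition state of the fluoro member, 0.66 e, is more negative than that at the transition state of the formyl member, 0.70 e. On the oxygen, the charge on O5 at the transition state of the formyl member, -0.66 e, and that at the transition state of the fluoro member, -0.67 e, are about the same. At the carbon parting from sulfur, the charge on C3 at the transition state of the formyl member, -0.26 e, is more positive than that at the transition state of the fluoro member, -0.32 e. Then the carbon that takes up the oxygen: the charge on C2 at the transition state of the formyl member, -0.13 e, is more positive than that at the transition state of the fluoro member, -0.21 e.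

Does the charge on C2 go along with the barrier here?

In this pair the lower barrier in electronic energy above the reactant at its lowest located minimum at ωB97M-V/def2-TZVP//B3LYP-D3(BJ)/def2-SVP in the gas phase goes with the less negative charge on C2 at the transition state.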